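What is "the barrier" of this step, when one saddle point can be quoted as several numbers?

Begin with the structures as drawn: `O=C1CC[N+:3](=[CH2:9])[N-:2]1.c1cncc([C:4]#[CH:6])c1>>O=C1CC[N:3]2[CH2:9][C:4](c3cccnc3)=[CH:6][N:2]12`. On the left, the ring nitrogen N3 carries a positive formal charge and a double bond to the methylene carbon C9. Its neighbour N2 carries a negative formal charge and stands next to the ring carbonyl group. In the second molecule, C4 bears the pyridine ring and C6 bears a hydrogen, and a triple bond joins the two. The new bonds C9-C4 and N2-C6 form, and C9-N3 drops to a single bond. On the right, a double bond joins C4 and C6.

The step drawn here, read from left to right, is a 1,3-dipolar cycloaddition of an azomethine imine to an alkyne.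

The forecaster reasoned that the carbonyl group should stabilise the negative charge on N2 and so raise the barrier. The forecaster expected the pyridine ring to lower the empty orbital of the alkyne and help the reaction along. The forecaster reasoned that trading pi bonds for two new sigma bonds should make the step strongly exothermic. The forecaster thought that the stabilised dipole should temper this release somewhat.

Now the numbers. Energies are given in electronic energy at ωB97M-V/def2-TZVP//B3LYP-D3(BJ)/def2-SVP in the gas phase and a barrier is counted from the separated molecules, unless something else is named.

The calculation gives this step a barrier of 10.2 kcal/mol above the separated molecules, in electronic energy at ωB97M-V/def2-TZVP//B3LYP-D3(BJ)/def2-SVP in the gas phase. On the height of the climb, the blind forecast of 15.0 kcal/mol for the barrier in electronic energy above the separated molecules at ωB97M-V/def2-TZVP//B3LYP-D3(BJ)/def2-SVP in the gas phase turned out 4.8 kcal/mol too high.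

Zero-point energy comes next, and the saddle point stands at a barrier of 11.3 kcal/mol above the separated molecules, in electronic energy with zero-point energy at ωB97M-V/def2-TZVP//B3LYP-D3(BJ)/def2-SVP in the gas phase. For enthalpy, the calculation has a barrier of 10.9 kcal/mol above the separated molecules, in enthalpy at ωB97M-V/def2-TZVP//B3LYP-D3(BJ)/def2-SVP in the gas phase. Free energy comes after that, and the harmonic treatment gives a barrier of 23.8 kcal/mol above the separated molecules, in free energy (harmonic, 1 atm) at ωB97M-V/def2-TZVP//B3LYP-D3(BJ)/def2-SVP in the gas phase.

The treatment of low modes after Grimme places each vibration's entropy between that of a harmonic oscillator and that of a free rotor, the closer to the rotor the softer the vibration, while zero-point energy and enthalpy stay harmonic. With that treatment, the saddle point has a barrier of 24.8 kcal/mol above the separated molecules, in free energy (low modes after Grimme, 1 atm) at ωB97M-V/def2-TZVP//B3LYP-D3(BJ)/def2-SVP in the gas phase.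

Change the standard state, and the harmonic treatment gives a barrier of 22.0 kcal/mol above the separated molecules, in free energy (harmonic, 1 M) at ωB97M-V/def2-TZVP//B3LYP-D3(BJ)/def2-SVP in the gas phase. The low-mode treatment at that standard state gives a barrier of 22.9 kcal/mol above the separated molecules, in free energy (low modes after Grimme, 1 M) at ωB97M-V/def2-TZVP//B3LYP-D3(BJ)/def2-SVP in the gas phase.

Where does the step lead? The path closes with a reaction energy of -51.0 kcal/mol between the minima at the two ends of the path, in electronic energy at ωB97M-V/def2-TZVP//B3LYP-D3(BJ)/def2-SVP in the gas phase. Its ends also carry a reaction energy of -52.4 kcal/mol between the minima at the two ends of the path, in electronic energy at B3LYP-D3(BJ)/def2-SVP in the gas phase. The two sides show a reaction energy of -59.3 kcal/mol between the separate, relaxed molecules of the two sides, in electronic energy at ωB97M-V/def2-TZVP//B3LYP-D3(BJ)/def2-SVP in the gas phase. The blind forecast of -48.0 kcal/mol for the reaction energy in electronic energy between the separate, relaxed molecules of the two sides at ωB97M-V/def2-TZVP//B3LYP-D3(BJ)/def2-SVP in the gas phase turned out 11.3 kcal/mol too high.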